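`Cl[C:9]([CH:10]=[C:8]=[O:2])=[O:6].Cl[C:7]#[CH:5]>>Cl[c:9]1[cH:10][c:8](=[O:2])[c:7](Cl)[cH:5][o:6]1`

`FC(F)(F)[C:9]([CH:10]=[C:8]=[O:2])=[O:6].Cl[C:7]#[CH:5]>>FC(F)(F)[c:9]1[cH:10][c:8](=[O:2])[c:7](Cl)[cH:5][o:6]1`

Taken from left to right as drawn, the one reaction is a [4+2] cycloaddition of an alpha-oxoketene with an alkyne to a 4H-pyran-4-one and so is the other.

Swap one group and you have the other reaction: the chloro member carries chlorine on C9, the trifluoromethyl member a trifluoromethyl group on that same carbon. On the left of each arrow stand two molecules. One is the alpha-oxoketene, in which C9 holds its group, a double bond to O6 and a single bond to C10, while C10 is double-bonded to C8, and C8 to O2. The other is the alkyne, with C7 triple-bonded to C5, chlorine on C7 and hydrogen on C5. On the right of each arrow stands one product, built on a six-membered ring. Walking round that ring you meet O6, C9, C10, C8, C7 and C5, with O2 as a carbonyl oxygen on C8. The right-hand side has two bonds that the left-hand side lacks, O6-C5 and C8-C7, the same in both members. Nothing comes apart as drawn; what is gone is multiple bonding. O6-C9 drops to a single bond, C10-C8 drops to a single bond, and C5-C7 goes from triple to double, while C9-C10 rises to a double bond. The changed group sits on C9 on both sides, on an atom whose own bonds to O6 and C10 change, and next to O6, which carries the new bond O6-C5. From C8-C7 it is further off, with C10 between C9 and C8.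

The structures of reactants and products were optimised once, in the gas phase, and both media use them; which member has the lower, that is the more negative, reaction energy is said only for differences above 1.0 kcal/mol; both reaction energies are defined alike: the difference between the separate, relaxed molecules of the two sides, with the left-hand side subtracted; neither the kind of energy nor the level changes: each number is an electronic reaction energy at B3LYP-D3(BJ)/def2-SVP.

The reaction energies in the gas phase are -53.7 kcal/mol (the chloro member) and -65.8 kcal/mol (the trifluoromethyl member); the trifluoromethyl member's reaction energy is the lower of the two, by 12.1 kcal/mol.

For the reaction energy in a conductor-like polarizable continuum model of acetonitrile the calculation returns -53.8 kcal/mol for the chloro member and -65.5 kcal/mol for the trifluoromethyl member; the difference comes to 11.7 kcal/mol, and the lower value belongs to the trifluoromethyl member.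

Subtracting the chloro member's reaction energy from the trifluoromethyl member's gives the energy of a formal exchange: the trifluoromethyl member's reaction forwards, the chloro member's backwards.

The step from the gas phase to the conductor-like model of acetonitrile changes the reaction energy of the chloro member by -0.1 kcal/mol and that of the trifluoromethyl member by +0.3 kcal/mol; that takes the difference from -12.1 kcal/mol to -11.7 kcal/mol: a change of 0.4 kcal/mol.

Within the class (333 counted pairs from 229 reactions), the median shift of a reaction energy is 0.9 kcal/mol in size, the median change of a difference 0.4 kcal/mol; eight in ten differences change by 1.1 kcal/mol or less; a lower member can be named in the gas phase in 217 pairs: in the conductor-like model of acetonitrile the same member is lower in 196, the other in 1, and the call is too close in 20; this pair was itself counted.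

On a further pair from this class, estimate the difference in the conductor-like model of acetonitrile by the one in the gas phase; eight times out of ten the two lie within 1.1 kcal/mol; of the 217 ranked pairs the ranking survives in 196; one reaction energy alone shifts by 0.9 kcal/mol in the median, at least double the 0.4 kcal/mol of a difference; agreement between the two settings is counted; the accuracy of the continuum model is a separate matter.

For this pair the rule is off by 0.4 kcal/mol, a miss within the 1.1 kcal/mol that covers eight pairs in ten; the trifluoromethyl member stays the lower member, in the gas phase and in the conductor-like model of acetonitrile.

How often such an estimate holds was counted on some computed cases of the class; for further cases it may hold less often.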